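`C[N:1]1[C:5](=[O:4])[C:6](=O)[C:3](Cl)=[C:8]1C1OCCO1>>C/[N:1]=[C:8](\C1OCCO1)[C:3](Cl)=[C:6]=O.[C-:5]#[O+:4]`

`C[N:1]1[C:5](=[O:4])[C:6](=O)[C:3](Cl)=[C:8]1c1c(F)c(F)c(F)c(F)c1F>>C/[N:1]=[C:8](\c1c(F)c(F)c(F)c(F)c1F)[C:3](Cl)=[C:6]=O.[C-:5]#[O+:4]`

The pair shown is made of two reactions of a single class: each time, from left to right as drawn, a loss of carbon monoxide from a pyrrole-2,3-dione to an imidoylketene.

One group separates the two reactions: the substituent on C8 is a 1,3-dioxolan-2-yl ring in the 1,3-dioxolan-2-yl member and a pentafluorophenyl ring in the pentafluorophenyl member. The first is bound through the ring carbon that stands between its two oxygens, the second through the one ring carbon that carries no fluorine.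

On the left-hand side of each reaction stands a single molecule, built on a five-membered ring of N1, C5, C6, C3 and C8. N1 carries a methyl group, C5 and C6 are both carbonyl carbons, C3 carries chlorine, and C3 and C8 share the ring's double bond. On the right-hand side stand two molecules: carbon monoxide, made of C5 and O4, and an open chain in which N1 is an imine nitrogen on C8 and C6 is the ketene carbon on C3.

Two bonds break, N1-C5 and C5-C6, and the ring is open on the right-hand side. No new bond joins atoms that were apart on the left-hand side. Among atoms that stay joined, N1-C8 rises to a double bond, C6-C3 rises to a double bond, and C3-C8 drops to a single bond. C5-O4 is a carbonyl double bond on the left-hand side and a triple bond on the right-hand side.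

The changed group sits on C8 on both sides. That places it directly on an atom whose bonds change, and next to N1, which loses its bond to C5.

The structures of reactants and products were optimised once, in the gas phase, and both media use them; lower means further towards the negative; at 1.0 kcal/mol or less apart, two reaction energies are too close to call; right-hand side less left-hand side, taken between the separate, relaxed molecules of the two sides: that is either member's reaction energy; the reaction energies compared are electronic ones, from the single level B3LYP-D3(BJ)/def2-SVP.

The 1,3-dioxolan-2-yl member has a reaction energy of 43.2 kcal/mol in the gas phase, the pentafluorophenyl member one of 43.8 kcal/mol; the two differ by 0.6 kcal/mol: too close to call.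

Taken in a conductor-like polarizable continuum model of acetonitrile, the reaction energy is 45.2 kcal/mol in the 1,3-dioxolan-2-yl member's case and 48.3 kcal/mol in the pentafluorophenyl member's: the 1,3-dioxolan-2-yl member is lower in reaction energy by 3.1 kcal/mol.

The pentafluorophenyl member's reaction energy less the 1,3-dioxolan-2-yl member's equals the energy of an exchange on paper, in which the pentafluorophenyl member's reaction runs forwards and the 1,3-dioxolan-2-yl member's backwards.

Putting the conductor-like model of acetonitrile in place of the gas phase shifts the 1,3-dioxolan-2-yl member's reaction energy by +2.0 kcal/mol and the pentafluorophenyl member's by +4.5 kcal/mol; the difference between the two changes by 2.5 kcal/mol, from +0.6 kcal/mol to +3.1 kcal/mol.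

For 252 counted pairs from 158 reactions of the class, signs aside, the median is 4.5 kcal/mol for a reaction energy's shift and 0.7 kcal/mol for a difference's change, and 1.5 kcal/mol bounds the change in eight pairs out of ten; 196 pairs can be ranked in the gas phase, and in the conductor-like model of acetonitrile the ranking is unchanged in 174, reversed in 2 and lost, as too close, in 20; the pairs counted for the class include this pair.

In the case of one more pair from this class, estimate the difference in the conductor-like model of acetonitrile by the one in the gas phase; eight times out of ten the two lie within 1.5 kcal/mol; the lower member stays the lower in 174 of 196 pairs that can be ranked; a difference changes by 0.7 kcal/mol in the median, a reaction energy on its own shifts by 4.5 kcal/mol: at least twice as much; agreement between the two settings is counted; the accuracy of the continuum model is a separate matter.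

Held against that rule, this pair's difference changes by 2.5 kcal/mol, outside the rule's 1.5 kcal/mol; and a ranking is possible in the conductor-like model of acetonitrile (the 1,3-dioxolan-2-yl member lower) but not in the gas phase.

How often such an estimate holds was counted on some computed cases of the class; for further cases it may hold less often.

With the geometries unchanged, a better level, ωB97M-V/def2-TZVP, gives gas-phase reaction energies of +33.7 kcal/mol for the 1,3-dioxolan-2-yl member and +33.5 kcal/mol for the pentafluorophenyl member.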